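Both reactions join the same dipole, `[CH2:7]=[N+:9]1CCC(=O)[N-:3]1`, to an alkene that carries one group, and that group is the one thing that differs. In the dipole, N3 bears the negative charge and stands next to the ring carbonyl, N9 bears the positive charge, and C7 is the methylene carbon doubly bonded to N9. The alkene is `[CH2:8]=[CH:6]OC(C)=O` in the acetoxy member and `[CH2:8]=[CH:6]C(=O)OC` in the methoxycarbonyl member. In each alkene C8 is the bare methylene end and C6 bears the group, through an oxygen atom in the acetoxy member and through a carbonyl carbon in the methoxycarbonyl member. The reaction, drawn here for the acetoxy member, is `O=C1CC[N+:9](=[CH2:7])[N-:3]1.CC(=O)O[CH:6]=[CH2:8]>>CC(=O)O[C@@H:6]1[N:3]2C(=O)CC[N:9]2[CH2:7][CH2:8]1`. Two bonds form, C7-C8 and N3-C6, and the varied group stands directly on C6, an atom that gains a bond.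

The forecaster reasoned that the dipole would donate into the empty orbital of the alkene. The forecaster expected the conjugated ester group of the methoxycarbonyl member to lower that orbital. It thought the oxygen on C6 of the acetoxy member would leave that orbital unlowered and would make C6 a poor site for the nucleophilic N3, but that second point is probably mistaken, since such an oxygen makes C6 the more electrophilic end of the alkene. The forecaster concluded that the methoxycarbonyl member would have the lower barrier. The forecaster guessed a size for that gap as well.

Unless something else is named, an energy here is an electronic energy at ωB97M-V/def2-TZVP on geometries from B3LYP-D3(BJ)/def2-SVP in the gas phase and a barrier is counted from the separated molecules. Each member's transition state is the exo one; the endo paths are not compared here. As for the two barriers, the blind forecast that the methoxycarbonyl member would have the lower barrier holds: the barrier in electronic energy above the separated molecules at ωB97M-V/def2-TZVP//B3LYP-D3(BJ)/def2-SVP in the gas phase for the acetoxy member, 9.3 kcal/mol, is higher than that for the methoxycarbonyl member, 5.2 kcal/mol. The blind forecast of 4.0 kcal/mol for the gap by which the methoxycarbonyl member would lie below the other, both barriers taken in electronic energy above the separated molecules at ωB97M-V/def2-TZVP//B3LYP-D3(BJ)/def2-SVP in the gas phase, came out 0.1 kcal/mol too small, which counts as a hit. With the group on C6 exchanged, the barrier in electronic energy above the separated molecules at ωB97M-V/def2-TZVP//B3LYP-D3(BJ)/def2-SVP in the gas phase of the acetoxy member lies 4.1 kcal/mol above that of the methoxycarbonyl member.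

Bond orders are Wiberg bond orders in the IAO basis, at B3LYP-D3(BJ)/def2-SVP. Turning to the transition states, with N3-C6 on the changed atom and C7-C8 at the methylene end of the alkene, the two members are about the same in the mean share of their change in bond order that the two forming bonds have made, the share of its change in bond order that C7-C8 has made and the share of its change in bond order that N3-C6 has made, all at the transition state. Within the methoxycarbonyl member, at the transition state of the methoxycarbonyl member, C7-C8 is further along than N3-C6. How evenly the two bonds change is a further matter: the synchronicity at the transition state of the acetoxy member, 0.78, is larger than that at the transition state of the methoxycarbonyl member, 0.69. On the position along the path, the transition state is early in both members.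

The step ends in `CC(=O)O[C@H]1CCN2CCC(=O)N12` for the acetoxy member and in `COC(=O)[C@H]1CCN2CCC(=O)N12` for the methoxycarbonyl member. For these two ends, the reaction energy in electronic energy between the separate, relaxed molecules of the two sides at ωB97M-V/def2-TZVP//B3LYP-D3(BJ)/def2-SVP in the gas phase for the methoxycarbonyl member, -43.9 kcal/mol, is higher than that for the acetoxy member, -47.7 kcal/mol. Reading the two barriers once more, the barrier in electronic energy above the separated molecules at B3LYP-D3(BJ)/def2-SVP in the gas phase for the acetoxy member, 3.9 kcal/mol, is higher than that for the methoxycarbonyl member, -0.3 kcal/mol.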